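`CC1(N)N[C:7](C)(C)[C:8]1(C)[OH:2]`

The ring of atoms in which the bonds change has four members at the saddle point, C7, C8, O2 and H2, in this step: `CC1(N)N[C:7](C)(C)[C:8]1(C)[OH:2]>>CC(N)(N[CH:7](C)C)[C:8](C)=[O:2]`. What changes in this step is this: a carbon-hydrogen bond forms, a carbon-carbon bond breaks, a hydrogen-oxygen bond breaks and a carbon-oxygen single bond becomes a double bond; the class of this step holds steps that start from one molecule, taken from two public data sets and computed anew, that share one pattern of such changes with it. Membership goes by the changing bonds and by which of them share an atom, not by what else the molecule bears; the largest member has 10 non-hydrogen atoms.

Start with the reactant, `C[C:7]1(C)NC(C)(N)[C:8]1(C)[OH:2]`: one neutral molecule built on a four-membered ring of three carbons and one nitrogen. Going round it from C7: C7 carries two methyl groups and is bonded to the ring nitrogen, which bears one hydrogen. That nitrogen is also bonded to the one ring carbon without a label, and this carbon carries a methyl group and an amino group. C8 completes the ring: it is bonded to that unlabelled carbon, to C7, to a methyl group and to O2, and O2 holds H2 as a hydroxyl group. C7 and C8 are neighbours in the ring, and neither bears a hydrogen of its own; the one hydrogen on a reacting atom is H2.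

Now the changes. C7-C8 breaks, and this opens the ring between those two carbons. O2-H2 breaks and C7-H2 forms, with H2 passing from O2 to C7 in the same step. C8-O2 rises to a double bond. The product, `C[C:8](=[O:2])C(C)(N)N[CH:7](C)C`, is an open chain: C7 now bears the former H2 beside its two methyl groups, which makes an isopropyl group on the nitrogen, and C8 is a ketone carbon holding O2 by the new double bond.

Both barriers count from the minimum at the reactant end of the path, at B3LYP-D3(BJ)/def2-SVP, with geometries and harmonic frequencies of that level, as an ideal gas at 298.15 K and 1 atm; in this class one molecule passes through the saddle point. A free energy of activation holds more than the electronic barrier: the changes in zero-point energy and thermal enthalpy, and the entropy change times minus the temperature. This step's barrier goes from 72.7 kcal/mol in electronic energy to 68.4 kcal/mol in free energy: by -4.3 kcal/mol. The entropy term alone comes to -0.2 kcal/mol: a single molecule keeps its translation and nearly all its rotation on the way to the saddle point. 191 of this class's steps give a median correction of -5.2 kcal/mol; their middle four fifths span -6.4 kcal/mol to -3.9 kcal/mol; the step told here lies inside that range. A margin of 1.3 kcal/mol around the electronic barrier less 5.2 kcal/mol took in at least four in five of these steps: keep it for a further step. Here: 67.5 kcal/mol with the median correction, 68.4 kcal/mol by the calculation: 0.9 kcal/mol apart, inside the margin.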